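Start with the drawing: `CCC[C:2]#[N+:4][CH-:9][C:5](C)=[O:8]>>CCC[c:2]1[n:4][cH:9][c:5](C)[o:8]1`. C2 carries a propyl chain and is triple-bonded to N4, which holds the formal plus charge. N4 is joined to C9, a carbon with one hydrogen and the formal minus charge. C9 is joined to C5, which carries a methyl group and a double bond to O8. The carbonyl oxygen therefore stands at one end of an open chain, and the carbon with the propyl group stands at the other. One new bond forms, C2-O8. Written with alternating bonds, the ring has a double bond at C9-C5: C9-C5 rises to a double bond, C5-O8 drops to a single bond and C2-N4 drops from a triple to a double bond. Both formal charges are gone in the product, a neutral five-membered ring.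

As drawn, from left to right, this step is a ring closure of a C-acyl nitrile ylide to an oxazole.

Before I plan a route around this step, I want three things settled. How high is the climb from the open form to the ring? How much does that figure move when the method changes? And where does the step end up in energy, once the ring is closed?

One saddle point can carry several barrier numbers, all of them correct. The convention needs naming. Unless something else is named, an energy here is an electronic energy at ωB97M-V/def2-TZVP on geometries from B3LYP-D3(BJ)/def2-SVP in the gas phase, and a barrier is counted from the reactant at its lowest located minimum. For this step the calculation gives a barrier of 1.4 kcal/mol in electronic energy above the reactant at its lowest located minimum at ωB97M-V/def2-TZVP//B3LYP-D3(BJ)/def2-SVP in the gas phase.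

Now hold the structures still and change only the method. With the saddle point and the minima on both sides kept as optimised at B3LYP-D3(BJ)/def2-SVP, the barrier in electronic energy above the reactant at its lowest located minimum in the gas phase comes to 2.8 kcal/mol at B3LYP-D3(BJ)/def2-SVP, 2.6 kcal/mol at B3LYP-D3(BJ)/def2-TZVP, 3.0 kcal/mol at M06-2X/def2-TZVP, 2.4 kcal/mol at PBE0-D3(BJ)/def2-TZVP and 1.4 kcal/mol at ωB97M-V/def2-TZVP. Each of the other methods can also be set against the one that produced the geometries. First, in electronic energy in the gas phase, the change from B3LYP-D3(BJ)/def2-SVP to B3LYP-D3(BJ)/def2-TZVP//B3LYP-D3(BJ)/def2-SVP moves the barrier, counted from the reactant at its lowest located minimum, by 0.2 kcal/mol, which counts as about the same. Next, in electronic energy in the gas phase, the change from B3LYP-D3(BJ)/def2-SVP to M06-2X/def2-TZVP//B3LYP-D3(BJ)/def2-SVP moves the barrier, counted from the reactant at its lowest located minimum, by 0.2 kcal/mol, which counts as about the same. Then, in electronic energy in the gas phase, the change from B3LYP-D3(BJ)/def2-SVP to PBE0-D3(BJ)/def2-TZVP//B3LYP-D3(BJ)/def2-SVP moves the barrier, counted from the reactant at its lowest located minimum, by 0.4 kcal/mol, which counts as about the same.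

That leaves the question of where the step leads. The optimising method gives a reaction energy of -38.1 kcal/mol in electronic energy between the minima at the two ends of the path at B3LYP-D3(BJ)/def2-SVP in the gas phase. The reference method gives a reaction energy of -46.6 kcal/mol in electronic energy between the minima at the two ends of the path at ωB97M-V/def2-TZVP//B3LYP-D3(BJ)/def2-SVP in the gas phase.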